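`Brc1ccc[n:1]c1.Clc1ccc([C:3](=[O:6])[O:4][OH:2])cc1`

Question: in the step below, which bonds change between which atoms, and what does each reacting atom bear at the end of it? N1 is the ring nitrogen of `Brc1ccc[n:1]c1`, a six-membered ring of five carbons and one nitrogen; both ring neighbours of N1 carry hydrogen, and one of them is bonded to the ring carbon that bears bromine. O2 stands at the end of the peroxide link in `[O:6]=[C:3]([O:4][OH:2])c1ccc(Cl)cc1`: it bears H2 and is bonded to O4, and O4 is bonded to C3. C3 also carries O6 by a double bond and a benzene ring, with chlorine on the ring carbon opposite the one bonded to C3. The reaction as drawn is `Brc1ccc[n:1]c1.Clc1ccc([C:3](=[O:6])[O:4][OH:2])cc1>>Brc1ccc[n+:1]([O-:2])c1.Clc1ccc([C:3]([OH:6])=[O:4])cc1`. The step drawn here, read from left to right, is an oxidation of a pyridine at nitrogen to its N-oxide by a peracid. Two bonds form and two break. N1-O2 forms between the two molecules. O2-O4 breaks, which parts O2 from the peracid. O2-H2 breaks as well, and H2-O6 forms on the oxygen that was double-bonded to C3. Within the acid part, C3-O6 drops to a single bond and O4-C3 rises to a double bond. New in `[O-:2][n+:1]1cccc(Br)c1` is the oxygen on the ring: N1 bears O2 and a formal positive charge, and O2 bears a formal negative charge and no hydrogen. New in `[O:4]=[C:3]([OH:6])c1ccc(Cl)cc1`, the carboxylic acid, is the hydrogen on O6, with O4 as its carbonyl oxygen. The class here is one where two molecules meet at the saddle point; the barriers stand above the separated molecules, and B3LYP-D3(BJ)/def2-SVP supplied energies, geometries and harmonic frequencies, for ideal gases at 298.15 K, 1 atm each. From electronic to Gibbs free energy a barrier adds three changes: zero-point energy, thermal enthalpy, and entropy times minus the temperature. In electronic energy the barrier is 12.1 kcal/mol, in free energy 22.3 kcal/mol: this step's correction comes to +10.2 kcal/mol. +10.4 kcal/mol is the entropy term by itself: where two molecules moved and turned freely, one unit does so at the saddle point, and the rest has become vibration. Four in five of 58 counted steps of the class show a correction from +9.7 kcal/mol to +12.4 kcal/mol, median +10.2 kcal/mol; this step's correction lies inside that range. The class's lesson for a further step: electronic barrier plus 10.2 kcal/mol for the barrier in free energy; a margin of 2.2 kcal/mol covered at least four in five counted steps. Applied here the rule yields 22.3 kcal/mol, the calculation 22.3 kcal/mol; that leaves 0.0 kcal/mol, which is inside the margin.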